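Notes to self on `CC(=O)N/[CH:5]=[CH:9]\[O:7][CH2:1]/[CH:4]=[CH:3]/C>>CC(=O)N[C@H:5]([C@@H:3](C)[CH:4]=[CH2:1])[CH:9]=[O:7]`. Start from the drawing. C5 carries the acetamide nitrogen and is double-bonded to C9; C9 carries the ether oxygen O7. O7 is tied to the methylene C1, C1 sits next to C4, and C4 is double-bonded to C3, which bears a methyl group. So the chain C5, C9, O7, C1, C4, C3 is an enol ether joined through oxygen to a crotyl unit.

In the product `[CH2:1]=[CH:4][C@H:3](C)[C@H:5]([CH:9]=[O:7])NC(C)=O` C5-C3 is a new bond and O7-C1 is lost. C9-O7 rises to a double bond, which gives the aldehyde. C1-C4 rises to a double bond, which gives the terminal vinyl group. C5-C9 drops to a single bond, and C4-C3 drops to a single bond. C5 and C3 both end up as stereocentres, one with the amide nitrogen, the other with the methyl group.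

At the saddle point the reacting atoms form a ring of six atoms, in a boat shape. The saddle point and the minima on both sides were optimised at B3LYP-D3(BJ)/def2-SVP; every other level is a single point on those structures.

How high is the climb, and what is the energy of the reaction? Convention for these notes: what follows is electronic energy at B3LYP-D3(BJ)/def2-SVP in the gas phase wherever nothing else is named, with each barrier counted from the reactant at its lowest located minimum. The optimisation level itself yields a barrier in electronic energy above the reactant at its lowest located minimum at B3LYP-D3(BJ)/def2-SVP in the gas phase that comes to 25.0 kcal/mol. For the two sides it returns a reaction energy of -13.1 kcal/mol in electronic energy between the separate, relaxed molecules of the two sides at B3LYP-D3(BJ)/def2-SVP in the gas phase.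

What do the single points say? Same basis set, next name: the calculation gives a barrier in electronic energy above the reactant at its lowest located minimum at PBE0-D3(BJ)/def2-SVP//B3LYP-D3(BJ)/def2-SVP in the gas phase that comes to 29.2 kcal/mol. As a shift, going from B3LYP-D3(BJ)/def2-SVP to PBE0-D3(BJ)/def2-SVP//B3LYP-D3(BJ)/def2-SVP, in electronic energy in the gas phase, raises the barrier, counted from the reactant at its lowest located minimum, by 4.2 kcal/mol. The reaction comes out with a reaction energy of -13.9 kcal/mol in electronic energy between the separate, relaxed molecules of the two sides at PBE0-D3(BJ)/def2-SVP//B3LYP-D3(BJ)/def2-SVP in the gas phase.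

Then the range-separated one, which has a barrier in electronic energy above the reactant at its lowest located minimum at ωB97X-D/def2-SVP//B3LYP-D3(BJ)/def2-SVP in the gas phase that comes to 33.2 kcal/mol. Here going from B3LYP-D3(BJ)/def2-SVP to ωB97X-D/def2-SVP//B3LYP-D3(BJ)/def2-SVP, in electronic energy in the gas phase, raises the barrier, counted from the reactant at its lowest located minimum, by 8.3 kcal/mol. With the triple-zeta basis, going from B3LYP-D3(BJ)/def2-SVP to ωB97X-D/def2-TZVP//B3LYP-D3(BJ)/def2-SVP, in electronic energy in the gas phase, raises the barrier, counted from the reactant at its lowest located minimum, by 7.1 kcal/mol.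

The remaining level leaves a barrier in electronic energy above the reactant at its lowest located minimum at M06-2X/6-31G(d)//B3LYP-D3(BJ)/def2-SVP in the gas phase that comes to 34.2 kcal/mol. For this one, going from B3LYP-D3(BJ)/def2-SVP to M06-2X/6-31G(d)//B3LYP-D3(BJ)/def2-SVP, in electronic energy in the gas phase, raises the barrier, counted from the reactant at its lowest located minimum, by 9.3 kcal/mol.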